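How high is the barrier for turning this amide? Here is the drawing: `C1[CH2:4][N:1]([CH2:2]c2c1oc(-c1ccc(F)cn1)n2)[C:3]([c:7]1[cH:6]c(cc(c1)C)Cl)=[O:5]` The moving part is C3-N1, which joins the carbonyl carbon to the ring nitrogen. The motion is a rotation about the carbon-nitrogen bond of a tertiary amide. N1 sits in a ring of six atoms fused to an oxazole, with C2 bonded to the oxazole and C4 bonded to a second ring methylene, while C3 carries the aryl ring through C7. Both energies and geometries were obtained with the neural network potential OrbMol v2.

The forecaster reasoned that turning about C3-N1 broke the donation of the nitrogen lone pair into the carbonyl, and that this loss set the barrier. The aryl ring on C3 looked like a weak competitor for the carbonyl and a source of crowding in the planar form, where it had to twist away from whichever ring methylene lay on its side, and this made the amide seem easier to turn than a simple aliphatic one. The chlorine and methyl sat meta to C7, out of direct contact, and the forecaster gave the chlorine a little upward push on the barrier, while C2, attached to the electron-poor oxazole, gave a little downward push by weakening the donation. At the saddle, the forecaster pictured the nitrogen pyramidalizing and its lone pair leaving conjugation, with C3-N1 stretching accordingly. The two rotamers differed only in which methylene faced O5, and the forecaster thought the more acidic hydrogens on C2 attracted the carbonyl oxygen better than the plainer C4 did, which left the start marginally favoured.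

Now the numbers. At the start C2 stands on the side of O5, and at the end C4 does. Gas-phase electronic energy is meant, counted from the starting form. The calculation shows a 12.9 kcal/mol barrier. The barrier belongs to a single initial conformer. The forecast of 14.5 kcal/mol for the barrier came out 1.6 kcal/mol too high. Just one of the two ways over the top was computed. The step ends 1.3 kcal/mol below its start. The guess for end minus start, 0.3 kcal/mol, proved 1.6 kcal/mol too high. The same top sets a barrier of 14.2 kcal/mol for the way back.

Next, the geometry, starting with the axis itself. C3-N1 reads 1.44 Å in the transition state, against 1.37 Å at the start and 1.37 Å at the end. The guess for the axis at the saddle point, 1.45 Å, came out 0.01 Å too long. At the start the angle sum at N1 is 357°, at the transition state about 340°, at the end 356°. The torsions tell the story of the turn. At the start the torsion O5-C3-N1-C4 is about 160°, at the transition state 64°, at the end about 0°. The torsion O5-C3-N1-C2 moves from about 0° at the start to -66° at the saddle and to about -155° at the end. At the transition state both groups on N1 lean toward O5, one on each face of the carbonyl plane. C7-C3 turns as well on the way. The tilt about C7-C3, counted from flat, moves from about 60° through about 0° at the transition state to about 45°. C3-C7 goes from 1.50 Å through 1.49 Å in the transition structure to 1.50 Å. The potential aims to copy ωB97M-V with def2-TZVPD.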